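`C[C@@H:9]1[S:8][CH:6]=[C:7]1[N+](=O)[O-]`

S8-C9, S8-C6, C7-C9 and C6-C7 are the bonds to watch in this step: `C[C@@H:9]1[S:8][CH:6]=[C:7]1[N+](=O)[O-]>>C/[CH:9]=[C:7](\[N+](=O)[O-])[CH:6]=[S:8]`.

The reactant has a four-membered ring holding one sulfur atom and three carbon atoms. S8 is joined to C6 and to C9, C6 is double-bonded to C7, and C7 is singly bonded to C9. The nitro group stands on C7, the methyl group stands on C9, and C9 is a stereocentre.

S8-C9 breaks, and the ring opens into a chain. S8-C6 rises to a double bond. C7-C9 rises to a double bond. C6-C7 drops to a single bond. The drawn product carries the sulfur at the end of the chain, on C6, and the nitro group still on C7. C9 now bears the methyl group as a doubly bonded carbon, and the stereocentre is gone.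

The step drawn here, read from left to right, is a four-electron ring opening of a 2H-thiete.

Three things stay open. How high is the saddle point on the way from ring to chain? How much does that figure change with the starting point of the count and with the level of theory? And where does the chain lie in energy against the ring?

The height needs a convention: the level is ωB97M-V/def2-TZVP//B3LYP-D3(BJ)/def2-SVP in the gas phase and the energies are given in electronic energy, unless something else is named; a barrier is counted from the reactant at its lowest located minimum. The calculation finds a barrier of 27.2 kcal/mol in electronic energy above the reactant at its lowest located minimum at ωB97M-V/def2-TZVP//B3LYP-D3(BJ)/def2-SVP in the gas phase for the passage from ring to chain.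

From where is this height counted? The reactant is one molecule, alone on the left of the arrow. The path of the step has a minimum of its own at its reactant end, and that minimum is a second place to start. The path shows a barrier of 27.2 kcal/mol in electronic energy above the minimum at the reactant end of the path at ωB97M-V/def2-TZVP//B3LYP-D3(BJ)/def2-SVP in the gas phase.

The saddle point and the minima now stay as they are, and the method that prices them changes. What does each level make of the same geometries? The barrier in electronic energy above the reactant at its lowest located minimum in the gas phase, always with the saddle point and the minima on both sides as optimised at B3LYP-D3(BJ)/def2-SVP, comes to 20.4 kcal/mol at B3LYP-D3(BJ)/def2-SVP, 27.3 kcal/mol at M06-2X/def2-TZVP, 25.8 kcal/mol at PBE0-D3(BJ)/def2-TZVP, 27.6 kcal/mol at ωB97X-D/def2-TZVP and 27.2 kcal/mol at ωB97M-V/def2-TZVP.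

How far does each stand from the level of the geometries themselves? Going from B3LYP-D3(BJ)/def2-SVP to M06-2X/def2-TZVP//B3LYP-D3(BJ)/def2-SVP, in electronic energy in the gas phase, raises the barrier, counted from the reactant at its lowest located minimum, by 6.9 kcal/mol. Likewise, going from B3LYP-D3(BJ)/def2-SVP to PBE0-D3(BJ)/def2-TZVP//B3LYP-D3(BJ)/def2-SVP, in electronic energy in the gas phase, raises the barrier, counted from the reactant at its lowest located minimum, by 5.4 kcal/mol. In the same way, going from B3LYP-D3(BJ)/def2-SVP to ωB97X-D/def2-TZVP//B3LYP-D3(BJ)/def2-SVP, in electronic energy in the gas phase, raises the barrier, counted from the reactant at its lowest located minimum, by 7.2 kcal/mol.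

Where does the step lead? It leads to the open chain `C/C=C(/C=S)[N+](=O)[O-]`, with sulfur at one end and the methyl group at the other.

The path has a 2.0 kcal/mol reaction energy in electronic energy between the minima at the two ends of the path at ωB97M-V/def2-TZVP//B3LYP-D3(BJ)/def2-SVP in the gas phase.

The same path has a -3.3 kcal/mol reaction energy in electronic energy between the minima at the two ends of the path at B3LYP-D3(BJ)/def2-SVP in the gas phase.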